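Step to keep in my head: `C/[CH:4]=[S+:3]/[O-:9].C=CC(=O)[CH:5]=[CH2:6]>>C=CC(=O)[C@H:5]1[C@H:4](C)[S:3][O:9][CH2:6]1`.

The forecaster's first thought was that the ketone should polarise the alkene and leave C6 as the electron-poor end. It reasoned that O9 with its formal negative charge would be the most nucleophilic terminus of the three-atom unit. The forecaster expected the O9-C6 contact to be clearly shorter than C4-C5 at the transition state. It argued that a bond between two trigonal carbons would form at a longer distance in any case. For the barrier, the forecaster reasoned that the three-atom unit would be sluggish, with its charge delocalised onto sulfur and a weak sulfur-oxygen pi system. The ketone should activate the alkene only modestly. The forecaster also argued, mistakenly, that the loss of translational and rotational entropy would raise the free-energy barrier counted from the complex, though that entropy is already largely lost when the complex forms. Well-matched charges should work the other way. The forecaster concluded with one figure for that barrier. It pictured both forming bonds as still long at the saddle point and the three-atom unit as only partly pyramidalised. It concluded that the transition state would be central.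

Now the structures again, with names. As drawn, from left to right, this step is a 1,3-dipolar cycloaddition of a sulfine (a thiocarbonyl oxide) to an alkene. Partner A is `C/[CH:4]=[S+:3]/[O-:9]`, which bears S3, C4 and O9, and partner B is `C=CC(=O)[CH:5]=[CH2:6]`, which bears C5 and C6. Two bonds form, C4-C5 and O9-C6, and the product has a five-membered ring made of C4, S3, O9, C6 and C5. The methyl group stays on C4, and the second vinyl group of partner B stays outside the ring. Along the path the bonds change in one stage. The saddle point on this exo path, with the ketone's carbonyl group s-trans to the reacting C5-C6 double bond, has a single imaginary frequency of 418i cm-1, and its reacting atoms form a ring of five.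

Geometry next. The optimised structure has a C4-C5 distance of 2.35 Å at the transition state. The forecast of 2.35 Å for C4-C5 was exactly right, which counts as a hit. The other new contact comes in with an O9-C6 distance of 1.97 Å. The forecast of 2.05 Å for O9-C6 was 0.08 Å too long, which counts as a hit. The finished ring has a C4-C5 distance of 1.56 Å at the product end of the path and an O9-C6 distance of 1.42 Å.

How far have the bonds come? The charges are IAO charges and the bond orders are of Wiberg's kind, in the IAO basis, at B3LYP-D3(BJ)/def2-SVP. The saddle point has C4-C5 with a bond order of 0.30 at the transition state and O9-C6 with a bond order of 0.44. The other three changing bonds show C4-S3 with a bond order of 1.35, C5-C6 with a bond order of 1.43 and S3-O9 with a bond order of 1.10. C4-C5 has covered 31% of the way to its product bond order, and O9-C6 has covered 44% of the way to its product bond order. The two forming bonds have made 38% of their change in bond order on average, and the pair comes with a synchronicity of 0.83 at the transition state. On the look of the transition state, the blind forecast that the transition state would be central does not hold: this is an early transition state.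

What about the flow of electrons? On the orbital side, the gap from the HOMO of partner B to the LUMO of partner A at B3LYP-D3(BJ)/def2-SVP, 5.0 eV, is larger than the gap from the HOMO of partner A to the LUMO of partner B at B3LYP-D3(BJ)/def2-SVP, 4.5 eV. In the saddle point itself, partner A has given up 0.03 e of charge at the transition state.

Energies last. Energies are given in free energy (harmonic, 1 atm) at PBE0-D3(BJ)/def2-TZVP//B3LYP-D3(BJ)/def2-SVP in the gas phase, unless something else is named, and a barrier is counted from the complex of the two partners. Over the whole step the calculation has a -21.2 kcal/mol reaction energy in free energy (harmonic, 1 atm) between the minima at the two ends of the path at PBE0-D3(BJ)/def2-TZVP//B3LYP-D3(BJ)/def2-SVP in the gas phase. The cost of reaching the saddle point splits into distortion and interaction: the 13.8 kcal/mol of electronic energy to distort partner A, the 8.1 kcal/mol of electronic energy to distort partner B and the electronic interaction energy of -17.7 kcal/mol between them add up to the barrier of 4.2 kcal/mol in electronic energy above the separated molecules at B3LYP-D3(BJ)/def2-SVP in the gas phase. The climb from the complex comes out as a barrier of 21.3 kcal/mol in free energy (harmonic, 1 atm) above the complex of the two partners at PBE0-D3(BJ)/def2-TZVP//B3LYP-D3(BJ)/def2-SVP in the gas phase. The blind forecast of 21.0 kcal/mol for the barrier in free energy (harmonic, 1 atm) above the complex of the two partners at PBE0-D3(BJ)/def2-TZVP//B3LYP-D3(BJ)/def2-SVP in the gas phase was 0.3 kcal/mol too low, which counts as a hit.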